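Two bonds are at stake in `CCC(=O)[C:7]#[C:3][CH2:9][O:6][CH:4]=[CH2:5]>>CCC(=O)[C:7]([CH2:5][CH:4]=[O:6])=[C:3]=[CH2:9]`: C5-C7 has to be made and O6-C9 has to be broken. As drawn, from left to right, this step is a propargyl Claisen-type [3,3]-sigmatropic rearrangement to an allene.

What is the reactant? The open chain `[CH2:5]=[CH:4][O:6][CH2:9][C:3]#[C:7]C(=O)CC` is an ether with O6 as its ether oxygen. On one side of O6 stands a vinyl group: C4 bears one hydrogen and is joined by a double bond to C5, a methylene end. On the other side stands the methylene carbon C9, which is attached to C3, and C3 is joined to C7 by a triple bond.

What sits at the reacting atoms beyond these connections? C7 bears the carbonyl carbon of a ketone, and that carbonyl carbon carries an ethyl group. C3 has no hydrogen and no substituent: its two neighbours are C9 and C7.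

What happens to the other bonds among these six atoms? On the oxygen side, C4-O6 rises to a double bond and C5-C4 drops to a single bond. On the alkyne side, C9-C3 rises to a double bond and C3-C7 drops from a triple to a double bond.

What shape do the reacting atoms take at the saddle point? There C5, C4, O6, C9, C3 and C7 form a ring of six atoms.

What is new in the product? In `[CH2:9]=[C:3]=[C:7]([CH2:5][CH:4]=[O:6])C(=O)CC`, C9, C3 and C7 make up an allene with C3 at its centre, and C4 is now an aldehyde carbon. C7 bears the new two-carbon aldehyde chain through C5, beside the ketone group it already carried.

Both barriers are electronic energies in the gas phase, counted from the reactant at its lowest located minimum, on geometries from B3LYP-D3(BJ)/def2-SVP. This step's barrier is 28.3 kcal/mol at M06-2X/def2-TZVP and 27.0 kcal/mol at ωB97M-V/def2-TZVP: it moves by -1.3 kcal/mol. Over 112 steps of the class, computed alike, that change has a median of -1.2 kcal/mol; its middle eight tenths run from -1.8 kcal/mol to -0.9 kcal/mol: this step lies inside that span. In eight of ten or more of these steps the class's median, added to the barrier at M06-2X/def2-TZVP, gave the barrier at ωB97M-V/def2-TZVP to within 0.6 kcal/mol: on a next step of the class computed alike allow for that much. Tried on this step: 27.1 kcal/mol expected, 27.0 kcal/mol found at ωB97M-V/def2-TZVP: off by 0.1 kcal/mol, inside the allowance.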